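At the reactant end of the path stands the left-hand structure of `C[N+:3](=[CH2:4])[CH-:1]/[C:9](C)=[C:7](/[N+](=O)[O-])[CH3:6]>>C[N:3]([CH3:4])/[CH:1]=[C:9](/C)[C:7]([N+](=O)[O-])=[CH2:6]`. The step drawn here, read from left to right, is a [1,6] shift of hydrogen from a methyl group, cis to the dipole on the far carbon of the vinyl group, to the methylene end of a vinyl azomethine ylide, giving an N-methyl-1-aminodiene. In that reactant, N3 carries a methyl group, the methylene carbon C4 and C1, with a double bond from N3 to C4. C1 bears one hydrogen and is joined to C9; C9 carries a methyl group and a double bond to C7; C7 carries the nitro group and C6, which is a methyl carbon and holds H6. The formal positive charge stands on N3 and the formal negative charge on C1, apart from the pair of charges within the nitro group. Six atoms lie on the chain from C6 through C7, C9, C1 and N3 to C4, counting both ends.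

The drawn product tells which bonds must change. H6-C4 forms and H6-C6 breaks. N3-C4 drops to a single bond, and C7-C9 drops to a single bond. C9-C1 rises to a double bond, and C6-C7 rises to a double bond. In the product the charges on N3 and C1 are gone, C4 has become a methyl carbon on N3, and C6 is a methylene end on C7.

The path can now be followed through H6, the atom that passes from C6 to C4. Unless something else is named, an energy here is an electronic energy at B3LYP-D3(BJ)/def2-SVP in the gas phase and a barrier is counted from the minimum at the reactant end of the path. The bond orders are of Wiberg's kind, in the IAO basis. The distances from H6 to C4 and to C6 are the ones to read: 1% of the way along the stretch of the path in which the bonds change, the electronic energy at B3LYP-D3(BJ)/def2-SVP in the gas phase lies 1.1 kcal/mol above the minimum at the reactant end of the path; H6-C4 measures 1.97 Å (bond order 0.08), H6-C6 measures 1.13 Å (0.86). Along the path the bonds change in one stage.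

Where does the transition state for the passage of H6 from C6 to C4 lie? The transition state lies at 44% of the stretch of the path in which the bonds change. How far have H6-C4 and H6-C6 come in bond order at that saddle point? At the transition state the two forming and breaking bonds stand, on average, at 39% of their change in bond order; under 40% counts as early and over 60% as late, so it is early; the per cent of the stretch measures something else, the place on the way. What does the passage of H6 cost in energy? The climb comes out as a 4.7 kcal/mol barrier above the minimum at the reactant end of the path, in electronic energy at B3LYP-D3(BJ)/def2-SVP in the gas phase. Beside it stands a 7.1 kcal/mol barrier above the minimum at the reactant end of the path, in electronic energy at ωB97M-V/def2-TZVP//B3LYP-D3(BJ)/def2-SVP in the gas phase.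

At the saddle point the atom to look at is again H6, between C4 and C6: 44% of the way along the stretch of the path in which the bonds change, the electronic energy at B3LYP-D3(BJ)/def2-SVP in the gas phase lies 4.7 kcal/mol above the minimum at the reactant end of the path; H6-C4 measures 1.46 Å (bond order 0.39), H6-C6 measures 1.29 Å (0.54). At 44% of that stretch the path is not yet at its end: the energy there lies 21.5 kcal/mol above the minimum at the product end of the path. The step comes out with a -16.8 kcal/mol reaction energy between the minima at the two ends of the path, in electronic energy at B3LYP-D3(BJ)/def2-SVP in the gas phase.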